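Question: for the loss of ammonia from `C=CN(N)C(C)(C)N`, what did a forecast made from the structures alone say about the transition state and the barrier, and what does the calculation give?

The forecaster could see the drawn reactant, the two drawn products, the list of bonds that change, and the level and medium that were asked for. It could see no energy, no geometry and no bond order. With labels the step reads `C=C[N:8]([NH2:3])[C:6](C)(C)[NH2:2]>>[H]/[N:3]=[N+:8](\C=C)[C-:6](C)C.[NH3:2]`. In the reactant C6 carries two methyl groups, the amino nitrogen N2 and the nitrogen N8. N8 carries a vinyl group and the nitrogen N3, and H3 sits on N3. Between reactant and products N3-H3 breaks, C6-N2 breaks and N2-H3 forms, so ammonia leaves as a molecule of its own. The other product is drawn with a positive formal charge on N8, a negative formal charge on C6 and a double bond from N3 to N8. The reacting atoms N3, N8, C6, N2 and H3 make a ring of five atoms at the transition state.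

The forecaster reasoned that the cost of the step comes from the charge-separated product. It mistakenly thought that the negative charge on C6 finds no neighbouring group to take it up (in fact the adjacent N8-N3 double bond delocalises it onto N3), and it thought that the two methyl groups should make that carbon less comfortable. In the forecaster's view the vinyl group and the new double bond between the nitrogens could help somewhat, but such a dipolar species should sit high in the gas phase. The forecaster argued that the hydrogen shift across the small ring would add to the cost, and that the charges would have to develop before ammonia could leave. A high barrier was therefore expected. The forecaster concluded that a transition state leading to such a product should look like that product. It expected C6-N2 to be long and essentially broken there, and it expected H3 to sit close to N2 with N3-H3 stretched.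

Now the calculation, geometry first. The saddle point shows lengths of 1.11 Å for N2-H3 and 1.87 Å for C6-N2 and 1.58 Å for N3-H3 at the transition state. A word on definitions is needed for what comes next: the charges are IAO charges and the bond orders are of Wiberg's kind, in the IAO basis, at B3LYP-D3(BJ)/def2-SVP on the data set's geometries. For the carbon-nitrogen bond the calculation gives a C6-N2 bond order of 0.53 at the transition state, and for the N-H bond on the hydrazine side an N3-H3 bond order of 0.27. The new bond to hydrogen shows an N2-H3 bond order of 0.65. On how far each has changed: N3-H3 has made 71% of its change in bond order, and C6-N2 has made 46% of its change in bond order. For the three as a group, on average the three forming and breaking bonds stand at 62% of their change in bond order. The bond between C6 and N8, drawn single on both sides, shows a C6-N8 bond order of 1.21.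

The energies need their convention: barriers are counted from the reactant as the data set optimised it on its own; unless something else is named they are given in electronic energy, in the gas phase, at B3LYP-D3/TZVP. Bond orders and charges are ours, at B3LYP-D3(BJ)/def2-SVP on the geometries of the RGD1 data set; the energies are that set's own, at B3LYP-D3/TZVP; the set assigned the saddle point to this reaction with a trained classifier, and it reports no path followed from it at a DFT level. The calculation gives a barrier in electronic energy at B3LYP-D3/TZVP in the gas phase (above the reactant as the data set optimised it on its own) that comes to 47.7 kcal/mol. For the two sides it gives a reaction energy in electronic energy at B3LYP-D3/TZVP in the gas phase (between the molecules of the two sides, each as the data set optimised it on its own) that comes to 31.6 kcal/mol. The way back has a reverse barrier of 16.1 kcal/mol in electronic energy at B3LYP-D3/TZVP in the gas phase (above the separate products, each as the data set optimised it on its own).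

The verdicts come item by item. On the look of the saddle point: the blind forecast that the transition state would be late holds: the saddle point is late. On the carbon-nitrogen distance: the blind forecast of 2.10 Å for C6-N2 at the transition state is 0.23 Å longer than the calculated value. On the breaking N-H distance: the forecast of 1.30 Å for N3-H3 is 0.28 Å shorter than the calculated value. On the height of the barrier: the blind forecast of 55.0 kcal/mol for the barrier in electronic energy at B3LYP-D3/TZVP in the gas phase (above the reactant as the data set optimised it on its own) lies 7.3 kcal/mol over the calculated value.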